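In `C[CH:1]=[N+:6]=[N-:7]` a methyl group sits on C1, and C1 is bonded to N6, with N7 at the end of the chain. In `CC/[CH:3]=[CH:5]/C` the two carbons of the double bond carry different groups: an ethyl group on C3 and a methyl group on C5. The product drawn for this pair is `CC[C@H:3]1[N:7]=[N:6][C@@H:1](C)[C@@H:5]1C`. The step drawn here, read from left to right, is a 1,3-dipolar cycloaddition of a diazo compound to an alkene.

Which bonds must change? Reading the two sides against each other, C1 finds a new partner in C5 and N7 finds a new partner in C3, so two bonds form: C1-C5 and N7-C3. C1-N6 drops to a single bond, and C5-C3 drops to a single bond. The product carries a five-membered ring of C1, N6, N7, C3 and C5, with the ethyl group still on C3 and the methyl groups still on C1 and C5.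

Where do the structures of the path come from? The saddle point, in which the reacting atoms form a ring of five atoms, and the minima on both sides were optimised at B3LYP-D3(BJ)/def2-SVP. Every other level here is a single point on those same structures. The setting, unless another is named: electronic energy, B3LYP-D3(BJ)/def2-SVP, the gas phase, with a barrier measured from the separated molecules.

What does a change of level do to the barrier of this one saddle point? The order taken here is one basis set after another, then a second functional: M06-2X/6-31G(d), M06-2X/def2-TZVP and ωB97X-D/def2-SVP. Start from the geometry's own level: with B3LYP-D3(BJ)/def2-SVP as the reference, M06-2X/6-31G(d)//B3LYP-D3(BJ)/def2-SVP gives a barrier, counted from the separated molecules, that is 1.4 kcal/mol higher, in electronic energy in the gas phase. Then the basis set changes: with B3LYP-D3(BJ)/def2-SVP as the reference, M06-2X/def2-TZVP//B3LYP-D3(BJ)/def2-SVP gives a barrier, counted from the separated molecules, that is 5.0 kcal/mol higher, in electronic energy in the gas phase. The third level completes the series: with B3LYP-D3(BJ)/def2-SVP as the reference, ωB97X-D/def2-SVP//B3LYP-D3(BJ)/def2-SVP gives a barrier, counted from the separated molecules, that is 2.9 kcal/mol higher, in electronic energy in the gas phase.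

How high is the barrier itself at each of these levels? Level after level on the same structures (the saddle point and the minima on both sides, from B3LYP-D3(BJ)/def2-SVP), the barrier in electronic energy above the separated molecules in the gas phase reads 12.6 kcal/mol at B3LYP-D3(BJ)/def2-SVP, 14.0 kcal/mol at M06-2X/6-31G(d), 17.6 kcal/mol at M06-2X/def2-TZVP and 15.5 kcal/mol at ωB97X-D/def2-SVP.

What separates the two ends of the path? Now the reaction energies, in the same order, with the geometry's own level at the head. The calculation puts the step at a -36.1 kcal/mol reaction energy between the separate, relaxed molecules of the two sides, in electronic energy at B3LYP-D3(BJ)/def2-SVP in the gas phase. The next entry in the series is a -45.1 kcal/mol reaction energy between the separate, relaxed molecules of the two sides, in electronic energy at M06-2X/6-31G(d)//B3LYP-D3(BJ)/def2-SVP in the gas phase. With the basis set changed, the step stands at a -38.2 kcal/mol reaction energy between the separate, relaxed molecules of the two sides, in electronic energy at M06-2X/def2-TZVP//B3LYP-D3(BJ)/def2-SVP in the gas phase. The series closes with a -43.6 kcal/mol reaction energy between the separate, relaxed molecules of the two sides, in electronic energy at ωB97X-D/def2-SVP//B3LYP-D3(BJ)/def2-SVP in the gas phase.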